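Let us begin with what stands on the board: `C=C[N:2]=[N+:5]=[N-:9].CC(=O)OCC[C:6]#[CH:8]>>C=C[n:2]1[n:5][n:9][c:6](CCOC(C)=O)[cH:8]1`. The azide `C=C[N:2]=[N+:5]=[N-:9]` holds its vinyl group on N2, and the alkyne here is `[CH:8]#[C:6]CCOC(C)=O`. C8 is the terminal alkyne carbon and holds a hydrogen, while C6 holds the side chain. N2-C8 forms as a new bond, and N9-C6 forms as a new bond at the other end of the azide. Our second member keeps the same azide and takes `[CH:8]#[C:6]CN(C)C(C)=O` as its alkyne. In the acetoxymethyl member, C6 holds a methylene, then a second methylene, then the ester oxygen. In the acetyl(methyl)amino member, C6 holds one methylene, then the amide nitrogen. The change stands beyond the methylene that C6 holds in both members.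

What would we make of that from the structures alone? The forecaster reasoned that each chain would act on the triple bond by induction through saturated carbons. The forecaster argued that the amide nitrogen would pull harder on the alkyne because it stood one carbon closer to C6. That pull should make the alkyne a somewhat better partner for the azide. The forecaster pictured the amide carbonyl oxygen making a weak stabilising contact near the forming ring, and it judged the ester too remote for that. The forecaster concluded that the acetyl(methyl)amino member would have the lower barrier, and it judged how wide that gap would be.

Unless the sentence names something else, read every energy as electronic energy at ωB97M-V/def2-TZVP on geometries from B3LYP-D3(BJ)/def2-SVP in the gas phase and every barrier as measured from the separated molecules. The blind forecast that the acetyl(methyl)amino member would have the lower barrier holds: the barrier in electronic energy above the separated molecules at ωB97M-V/def2-TZVP//B3LYP-D3(BJ)/def2-SVP in the gas phase for the acetoxymethyl member, 20.6 kcal/mol, is higher than that for the acetyl(methyl)amino member, 19.0 kcal/mol. As to the size of the gap, the blind forecast of 1.2 kcal/mol for the gap by which the acetyl(methyl)amino member would lie below the other, both barriers taken in electronic energy above the separated molecules at ωB97M-V/def2-TZVP//B3LYP-D3(BJ)/def2-SVP in the gas phase, came out 0.4 kcal/mol too small, which counts as a hit. For the pair as the calculation has it, the barrier in electronic energy above the separated molecules at ωB97M-V/def2-TZVP//B3LYP-D3(BJ)/def2-SVP in the gas phase of the acetyl(methyl)amino member lies 1.6 kcal/mol below that of the acetoxymethyl member.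

Now we look at each transition state, taking N9-C6 and then N2-C8. The bond orders are of Wiberg's kind, in the IAO basis, at B3LYP-D3(BJ)/def2-SVP. On the distances, N2-C8 at the transition state of the acetoxymethyl member, 2.19 Å, and N9-C6, 2.16 Å, are about the same. N9-C6 and N2-C8 are about equally far along at the transition state of the acetoxymethyl member. We turn to the amide-bearing chain, where N9-C6 at the transition state of the acetyl(methyl)amino member, 2.15 Å, is shorter than N2-C8, 2.21 Å. At the transition state of the acetyl(methyl)amino member, N9-C6 and N2-C8 are about equally far along. Setting the two members side by side, the two members are about the same in the N2-C8 distance, the N9-C6 distance, the share of its change in bond order that N2-C8 has made and the share of its change in bond order that N9-C6 has made, all at the transition state. As for the place on the path, the transition state is early in both members.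

The ring that closes has five members, and we can draw both products: `C=Cn1cc(CCOC(C)=O)nn1` and `C=Cn1cc(CN(C)C(C)=O)nn1`. At that end of the step, the reaction energy in electronic energy between the separate, relaxed molecules of the two sides at ωB97M-V/def2-TZVP//B3LYP-D3(BJ)/def2-SVP in the gas phase for the acetoxymethyl member, -72.9 kcal/mol, is higher than that for the acetyl(methyl)amino member, -76.5 kcal/mol. Finally, the barrier in electronic energy above the separated molecules at B3LYP-D3(BJ)/def2-SVP in the gas phase for the acetyl(methyl)amino member, 12.7 kcal/mol, is lower than that for the acetoxymethyl member, 14.2 kcal/mol.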